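Which bonds have to be made and broken in `COC(OC)[N+:2]([B-:4](Cl)(Cl)[CH2:1][CH:5]=[CH2:8])=[CH2:6]>>COC(OC)[N:2]([B:4](Cl)Cl)[CH2:6][CH2:8][CH:5]=[CH2:1]`, and how high is the barrier of this step?

C8-C6 has to form and C1-B4 has to break. As drawn, from left to right, this step is a transfer of the allyl group from boron to the imine carbon within the adduct of an allylborane with an imine, over a ring of six, giving an aminoborane.

The reactant is one neutral molecule with two formal charges: B4 carries the negative one, N2 the positive one, and these two atoms are bonded to each other. B4 also bears two chlorine atoms and an allyl group, attached through its methylene carbon C1. In that group C5 is bonded to C1 and doubly bonded to the terminal methylene carbon C8. N2 bears a double bond to the methylene end C6 and a single bond to a carbon with two methoxy groups. The new bond C8-C6 joins the two methylene ends of the two double bonds. N2-C6 and C8-C5 each drop to a single bond, and C5-C1 rises to a double bond. At the saddle point the reacting atoms form a ring of six atoms, lying roughly as in the boat form of cyclohexane. In the product N2 bears a chain of four carbons from C6 to C1, B4 bears N2 and the two chlorine atoms, and the formal charges of both atoms are gone.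

In this class one molecule passes through the saddle point; its barriers here are measured from the reactant at its lowest located minimum, at B3LYP-D3(BJ)/def2-SVP, on that level's own geometries and harmonic frequencies, the gas ideal at 1 atm, 298.15 K. From electronic to Gibbs free energy a barrier adds three changes: zero-point energy, thermal enthalpy, and entropy times minus the temperature. The correction of +0.5 kcal/mol carries this step's electronic barrier, 12.1 kcal/mol, to the barrier in free energy, 12.6 kcal/mol. +1.2 kcal/mol is the entropy term by itself: translation and nearly all rotation of the single molecule carry through to the saddle point unchanged. 192 of this class's steps give a median correction of +1.6 kcal/mol; their middle four fifths span +1.0 kcal/mol to +2.4 kcal/mol; the step told here lies under that range. An estimate for a further step of the class: its electronic barrier and 1.6 kcal/mol on top, give or take 0.8 kcal/mol; at least four counted steps in five bear that out. Applied here the rule yields 13.7 kcal/mol, the calculation 12.6 kcal/mol; that leaves 1.1 kcal/mol, which is outside the margin.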